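`Cl/[CH:6]=[CH:7]\[CH:4]=[CH2:1].O=C1C=C(F)C(=O)[CH:2]=[CH:9]1`

Two new bonds have to be made here: C1-C2 forms and C6-C9 forms. They join the ends of the diene `[CH2:1]=[CH:4]/[CH:7]=[CH:6]\Cl` to one ring alkene of the quinone `O=C1[CH:9]=[CH:2]C(=O)C(F)=C1`, the alkene that carries no fluorine. In the same step C1-C4 drops to a single bond, C7-C6 drops to a single bond and C2-C9 drops to a single bond, while C4-C7 rises to a double bond. The product is `O=C1C=C(F)C(=O)[C@@H:2]2[CH2:1][CH:4]=[CH:7][C@H:6](Cl)[C@H:9]12`, with a new cyclohexene ring fused onto the quinone ring and the chlorine on C6. At the saddle point the reacting atoms form a ring of six, and the approach located is the exo one.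

How high is the climb to that saddle point? And what does that figure depend on, given that one geometry can be quoted in several ways? A convention is needed before any value appears: energies are given in electronic energy at ωB97M-V/def2-TZVP//B3LYP-D3(BJ)/def2-SVP in the gas phase, unless something else is named, and a barrier is counted from the separated molecules.

On that footing the calculation finds a barrier of 22.5 kcal/mol in electronic energy above the separated molecules at ωB97M-V/def2-TZVP//B3LYP-D3(BJ)/def2-SVP in the gas phase.

Now the kind of energy. Zero-point energy is the vibrational energy that a molecule keeps even in its lowest vibrational state. Including it, the same saddle point shows a barrier of 24.0 kcal/mol in electronic energy with zero-point energy above the separated molecules at ωB97M-V/def2-TZVP//B3LYP-D3(BJ)/def2-SVP in the gas phase. The next kind gives a barrier of 23.2 kcal/mol in enthalpy above the separated molecules at ωB97M-V/def2-TZVP//B3LYP-D3(BJ)/def2-SVP in the gas phase. What I care about as a bench chemist is the free energy, and there the computed value is a barrier of 37.8 kcal/mol in free energy (harmonic, 1 atm) above the separated molecules at ωB97M-V/def2-TZVP//B3LYP-D3(BJ)/def2-SVP in the gas phase. As for the size of that step, going from electronic energy to free energy (harmonic, 1 atm) at B3LYP-D3(BJ)/def2-SVP in the gas phase raises the barrier, counted from the separated molecules, by 15.4 kcal/mol. With the low modes handled differently, one gets a barrier of 38.4 kcal/mol in free energy (low modes after Grimme, 1 atm) above the separated molecules at ωB97M-V/def2-TZVP//B3LYP-D3(BJ)/def2-SVP in the gas phase. Changing the standard state leaves a barrier of 35.9 kcal/mol in free energy (harmonic, 1 M) above the separated molecules at ωB97M-V/def2-TZVP//B3LYP-D3(BJ)/def2-SVP in the gas phase, and with both changes made there is a barrier of 36.5 kcal/mol in free energy (low modes after Grimme, 1 M) above the separated molecules at ωB97M-V/def2-TZVP//B3LYP-D3(BJ)/def2-SVP in the gas phase.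

What do other levels make of the same geometries? Side by side, the barrier in electronic energy above the separated molecules in the gas phase, always with the saddle point and the minima on both sides as optimised at B3LYP-D3(BJ)/def2-SVP, comes to 14.7 kcal/mol at B3LYP-D3(BJ)/def2-SVP, 18.9 kcal/mol at M06-2X/6-311+G(d,p), 18.9 kcal/mol at M06-2X/6-31G(d), 25.0 kcal/mol at ωB97X-D/def2-TZVP and 22.5 kcal/mol at ωB97M-V/def2-TZVP. Taking the shifts one at a time, set against B3LYP-D3(BJ)/def2-SVP, M06-2X/6-311+G(d,p)//B3LYP-D3(BJ)/def2-SVP raises the barrier, counted from the separated molecules, by 4.2 kcal/mol, both in electronic energy in the gas phase. Likewise, set against B3LYP-D3(BJ)/def2-SVP, M06-2X/6-31G(d)//B3LYP-D3(BJ)/def2-SVP raises the barrier, counted from the separated molecules, by 4.2 kcal/mol, both in electronic energy in the gas phase. Finally among the levels, set against B3LYP-D3(BJ)/def2-SVP, ωB97X-D/def2-TZVP//B3LYP-D3(BJ)/def2-SVP raises the barrier, counted from the separated molecules, by 10.3 kcal/mol, both in electronic energy in the gas phase.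

Does a surrounding medium move the figure? For the one solvent, going from the gas phase to a conductor-like polarizable continuum model of toluene at B3LYP-D3(BJ)/def2-SVP, in electronic energy, moves the barrier, counted from the separated molecules, by 0.1 kcal/mol, which counts as about the same, and going from the gas phase to the SMD (solvation model based on density) continuum model of toluene at B3LYP-D3(BJ)/def2-SVP, in electronic energy, moves the barrier, counted from the separated molecules, by 0.8 kcal/mol, which counts as about the same. For the other, going from the gas phase to a conductor-like polarizable continuum model of acetonitrile at B3LYP-D3(BJ)/def2-SVP, in electronic energy, moves the barrier, counted from the separated molecules, by 0.0 kcal/mol, which counts as about the same, and going from the gas phase to the SMD (solvation model based on density) continuum model of acetonitrile at B3LYP-D3(BJ)/def2-SVP, in electronic energy, moves the barrier, counted from the separated molecules, by 0.4 kcal/mol, which counts as about the same.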